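I begin where the forecaster began. The forecaster thought of a cyclic shift of electrons around six atoms, with a hydrogen handed from nitrogen to carbon. I keep that thought in mind and read the drawing for myself.

The reactant is `[H]/N=[C:8](/[NH2:3])[CH2:4][N:1]=[C:7](C)C`. The products are `C[CH:7](C)[N:1]=[CH2:4]` and `N=[C:8]=[NH:3]`. I go bond by bond. H3 sits on N3 in the reactant and on C7 in the product. That means N3-H3 breaks and C7-H3 forms. C4 is bonded to C8 in the reactant, and in the products they belong to different molecules. That means C4-C8 breaks. C8-N3 rises to a double bond. C4-N1 rises to a double bond. C7-N1 drops to a single bond. The reacting atoms are H3, N3, C8, C4, N1 and C7, and they form a ring of six atoms at the transition state. C7 carries two methyl groups.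

Now the forecaster's reasoning. The forecaster reasoned that nothing in the reactant would make the step easy. It thought of the bond from N3 to H3 as a strong one. It thought of the bond from C4 to C8 as an ordinary single bond with nothing pushing it apart. The forecaster judged the product fragments to be poorly stabilised, and it expected the cumulated fragment to cost energy against the amidine. It reasoned that the two methyl groups would make C7 a poorer taker of hydrogen. The forecaster concluded that the barrier should be high.

On the look of the saddle point, the forecaster argued from the energy of the products. It expected them to lie above the reactant, so it thought the transition state should look like them. The carbon-carbon bond should then be stretched beyond a normal single bond. The hydrogen should be clearly removed from its nitrogen. The forecaster therefore expected a late transition state.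

That is the forecast. I turn to the calculation.

The energies are electronic energies at B3LYP-D3/TZVP in the gas phase, each side as the set optimised it, each molecule on its own: the energies and the saddle point come from the RGD1 data set, which assigned the saddle point to this reaction with a trained classifier and reports no path followed from it at a DFT level. Ours are the bond orders (Wiberg, IAO basis) and the IAO charges, at B3LYP-D3(BJ)/def2-SVP on the set's geometries.

I take geometry before energy. I ask about the hydrogen. The optimised saddle point has N3-H3 at 1.32 Å at the transition state. On that distance, the forecast of 1.30 Å for N3-H3 was 0.02 Å too short, which counts as a hit. The other side of the hydrogen shows C7-H3 at 1.37 Å. Next I look at the carbon-carbon bond. The computed structure has C4-C8 at 2.24 Å. The forecast of 2.15 Å for C4-C8 was 0.09 Å too short, which counts as a hit.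

Lengths alone do not tell me how much bonding is left. I go to the bond orders. The hydrogen keeps a bond order of 0.45 for N3-H3 and has a bond order of 0.42 for C7-H3. The bond between the two fragments shows a bond order of 0.31 for C4-C8. The three bonds that only change their order come next. I find a bond order of 1.58 for C8-N3, a bond order of 1.57 for C4-N1 and a bond order of 1.29 for C7-N1.

How far has each bond come? For the hydrogen: N3-H3 stands at 50% of its change in bond order, and C7-H3 stands at 45% of its change in bond order. For the carbon-carbon bond: C4-C8 stands at 67% of its change in bond order. I set the breaking pair side by side: at the transition state, N3-H3 is less advanced than C4-C8. Over all three, on average the three forming and breaking bonds stand at 54% of their change in bond order at the transition state. The ring as a whole has a synchronicity of 0.88 at the transition state. That brings me to the place of the saddle point between the two sides, where the blind forecast that the transition state would be late does not hold: the saddle point is central.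

Energies now. I commit to the reaction energy before anything else. The products give a 24.8 kcal/mol reaction energy. For the back reaction there is a 41.3 kcal/mol reverse barrier above the separate products. The forward climb is what remains. In the calculation it is a barrier above the reactant that comes to 66.1 kcal/mol. As to that height, the blind forecast of 50.0 kcal/mol for the barrier was 16.1 kcal/mol too low.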